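`C=CC[N:1]=[N+:4]=[N-:6].N#CC[CH:5]=[CH2:3]`

Two bonds have to be made in this step, N1-C3 and N6-C5, and none has to be lost outright: the reaction as drawn is `C=CC[N:1]=[N+:4]=[N-:6].N#CC[CH:5]=[CH2:3]>>C=CC[N:1]1[N:4]=[N:6][C@@H:5](CC#N)[CH2:3]1`. On the left stands `C=CC[N:1]=[N+:4]=[N-:6]`, a chain of three nitrogen atoms in which N1 carries the allyl group, N4 bears the formal positive charge and N6 the formal negative charge. Beside it stands `[CH2:3]=[CH:5]CC#N`, whose carbon-carbon double bond joins the methylene end C3 to C5, and C5 carries the cyanomethyl group. The right side is `C=CC[N:1]1[CH2:3][C@H:5](CC#N)[N:6]=[N:4]1`, with a five-membered ring made of N1, N4, N6, C5 and C3 and no formal charges on its atoms. C3 ends up bonded to N1 and C5 to N6, so the two ends of the nitrogen chain are tied to the two ends of the double bond. In the drawing, N1-N4 drops to a single bond and C3-C5 drops to a single bond, while N4-N6 is double on both sides. The allyl double bond and the cyano group are drawn alike on both sides. As drawn, C5 is a stereocentre on the right side. As drawn, from left to right, this step is a 1,3-dipolar cycloaddition of an azide to an alkene.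

Open are the place of the transition state, the height of the barrier and the order in which N1-C3 and N6-C5 change. Bond orders are Wiberg bond orders in the IAO basis and charges are IAO charges. What follows is electronic energy at B3LYP-D3(BJ)/def2-SVP in the gas phase, with each barrier counted from the complex of the two partners, wherever nothing else is named. Along the path from the reactant end, the atoms to look at are N1 and C3, and N6 and C5. The point at 26% of the stretch of the path in which the bonds change has an electronic energy at B3LYP-D3(BJ)/def2-SVP in the gas phase of 14.4 kcal/mol above the complex of the two partners, with 2.30 Å for N1-C3 (bond order 0.16), 2.39 Å for N6-C5 (0.15). Where does the transition state lie? The transition state comes at 46% of the stretch of the path in which the bonds change. How high does it stand? The calculation gives a barrier of 17.9 kcal/mol in electronic energy above the complex of the two partners at B3LYP-D3(BJ)/def2-SVP in the gas phase. Beside it stands a barrier of 22.4 kcal/mol in electronic energy above the complex of the two partners at ωB97M-V/def2-TZVP//B3LYP-D3(BJ)/def2-SVP in the gas phase. Has either of N1-C3 and N6-C5 come further at this saddle point? N1-C3 and N6-C5 are about equally far along at the transition state. How far have the two bonds come on average? Early or late is judged here by the bond orders: on average the two forming bonds have come 36% of their way at the transition state (early under 40%, late over 60%), which makes it early; the place on the way, in per cent of the stretch, is a second measure. Do N1-C3 and N6-C5 change together or one after the other? Along the path N1-C3 and N6-C5 change together. Along the path the bonds change in one stage. Next, N1-C3 and N6-C5 are again the bonds to look at. The point at 97% of the stretch of the path in which the bonds change has an electronic energy at B3LYP-D3(BJ)/def2-SVP in the gas phase of 13.9 kcal/mol below the complex of the two partners, with 1.58 Å for N1-C3 (bond order 0.91), 1.61 Å for N6-C5 (0.91). From the point at 97% of that stretch the energy has 7.7 kcal/mol yet to fall to the minimum at the product end of the path. The step has a -21.6 kcal/mol reaction energy in electronic energy between the minima at the two ends of the path at B3LYP-D3(BJ)/def2-SVP in the gas phase.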